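Start at the reactant end of the path, with every bond still as drawn: `CS[C:7](=[S:6])[O:8][CH2:1][CH2:2]C(F)(F)F>>CS[C:7]([SH:6])=[O:8].FC(F)(F)[CH:2]=[CH2:1]`. As drawn, from left to right, this step is a Chugaev elimination.

The reactant `CS[C:7](=[S:6])[O:8][CH2:1][CH2:2]C(F)(F)F` is one open chain, and I'll read it from the left. A methyl group sits on a sulfur, and that sulfur sits on C7. C7 carries two further atoms: S6 by a double bond and O8 by a single bond. S6 is terminal here, bonded to C7 alone. O8 is bonded to C7 and C1. C1 is a methylene carbon, with two hydrogens, O8 and C2 as its neighbours. C2 holds H2, one further hydrogen and a trifluoromethyl group. Nothing in the drawn chain links H2 to S6 at this end of the path.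

Two molecules come out. In `CS[C:7](=[O:8])[SH:6]`, C7 still has its methylthio group, O8 is doubly bound to C7, and S6 carries the former H2. The other product, `[CH2:1]=[CH:2]C(F)(F)F`, is the alkene: C1 is a terminal methylene, and C2 has its one remaining hydrogen and the trifluoromethyl group.

Now the bookkeeping, bond by bond. H2-S6 forms. H2-C2 breaks. C1-O8 breaks. That makes one new bond and two lost. Three more change order: C2-C1 rises to a double bond, O8-C7 rises to a double bond, and C7-S6 drops to a single bond. Going round the atoms: H2 moves from C2 to S6, C2 and C1 become doubly bonded, C1 parts from O8, O8 becomes doubly bonded to C7, and C7 keeps S6 by a single bond. At the saddle point these six atoms, H2, S6, C7, O8, C1 and C2, form a ring.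

Last, what the reacting atoms bear. The trifluoromethyl group sits on C2, the carbon that gives up H2, and so next to C1. C1 carries no group beyond its two hydrogens. The methylthio group sits on C7, and its sulfur stays bonded to C7 and to its methyl carbon from one end of the path to the other.

How far a bond has come means the share that it has made of its change in Wiberg bond order between the path's two ends; energies are electronic, at B3LYP-D3(BJ)/def2-SVP, in the gas phase, counted from the minimum at the reactant end of the path. This step's barrier is 40.4 kcal/mol and its reaction energy +10.4 kcal/mol. At the saddle point H2-S6 measures 1.71 Å (bond order 0.41), H2-C2 measures 1.31 Å (bond order 0.49) and C1-O8 measures 1.99 Å (bond order 0.37). The 42 steps of its class, computed alike, have a median of 45% for how far the three forming and breaking bonds have come at the saddle point, and eight of ten lie between 40% and 50%; here it is 50% on the mean: this step lies at the upper edge of that span. These steps split at their median reaction energy, +2.6 kcal/mol: the half with the lower reaction energies has its saddle points at a median of 41%, the other half at 48%: in this class the bonds have come less far at the saddle points of the steps with the lower reaction energies; this step is of the half with the higher reaction energies. Its class beside two others computed alike, in the order of their median reaction energies; each gives that median and the median of how far the bonds have come at the saddle points: a diimide reduction of an alkyne, 67 steps: -89.5 kcal/mol, 15%; a 1,3-dipolar cycloaddition of a nitrone to an alkene, 415 steps: -20.9 kcal/mol, 39%; this step's class, 42 steps: +2.6 kcal/mol, 45%.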